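`C1CC(/[N:1]=[CH:8]/[CH:3]=[N+:4]=[N-:2])C1`

Which bonds have to be made and broken among N1, N2, N4, C3 and C8 in `C1CC(/[N:1]=[CH:8]/[CH:3]=[N+:4]=[N-:2])C1>>C1CC([n:1]2[n:2][n:4][cH:3][cH:8]2)C1`? The step drawn here, read from left to right, is a ring closure of an alpha-diazoimine to a 1,2,3-triazole. In the reactant, you find a cyclobutyl group on N1, and N1 is double-bonded to C8. C8 carries one hydrogen and is singly bonded to C3, which carries one hydrogen and the diazo unit: N4 in the middle with a formal plus charge, N2 at the end with a formal minus charge. What has to be made? N1-N2 forms. What has to be broken? The drawing shows no bond lost outright. In a Kekulé drawing of the product, N1-C8 and C3-N4 drop to single bonds and C8-C3 rises to a double bond. The new ring is five-membered, and N1 now bears N2, C8 and the cyclobutyl group.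

Gas phase, electronic energies, barriers from the reactant at its lowest located minimum; the geometries come from B3LYP-D3(BJ)/def2-SVP. Between B3LYP-D3(BJ)/def2-SVP and ωB97M-V/def2-TZVP this step's barrier moves by +2.0 kcal/mol: from 7.5 kcal/mol to 9.5 kcal/mol. In its class, 80 steps computed alike, the same change comes to +2.0 kcal/mol in the median and to between +0.4 kcal/mol and +2.6 kcal/mol in eight of ten: this step lies inside that span. For a next step of this class computed alike, add the class's median to its barrier at B3LYP-D3(BJ)/def2-SVP and allow 1.6 kcal/mol either way for the barrier at ωB97M-V/def2-TZVP: it held in eight of ten or more of these steps. Taken as it is, this step's barrier at B3LYP-D3(BJ)/def2-SVP misses the one at ωB97M-V/def2-TZVP by 2.0 kcal/mol; the class's median added gives a sum of 9.5 kcal/mol, 0.0 kcal/mol away: within the allowance. This step does not belong to the 80 steps counted.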